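Let us start with the bookkeeping of bonds, and you can check each one against the labelled reaction `O[N:9]([N:7]=[O:1])[CH2:2][CH3:8]>>O[N:9]=[CH2:2].[O:1]=[N:7][CH3:8]`. C8-N7 forms. C2-C8 breaks, and N9-N7 breaks. C2-N9 rises to a double bond. That is the whole step as drawn.

What does that mean for the molecule? The reactant `[CH3:8][CH2:2][N:9](O)[N:7]=[O:1]` carries an ethyl group, a hydroxyl group and a nitroso group on the one nitrogen N9. The methyl carbon C8 lets go of its neighbour C2 and ends up on the nitroso nitrogen N7. What remains around N9 is the oxime `C=NO`, and the methyl group leaves with N7 and O1 as `CN=O`. One molecule gives two.

Which atoms have to meet at the saddle point? Follow them round: C8 is bonded to C2, C2 to N9, N9 to N7, and N7 reaches for C8. These four reacting atoms form a ring at the saddle point. O1 hangs on N7 outside that ring.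

Now to the real topic of today. The saddle point and the minima on both sides of it were optimised at B3LYP-D3(BJ)/def2-SVP, and every other level you will hear about is a single point on those same geometries. You need the convention before any energy: barriers are counted from the minimum at the reactant end of the path; unless something else is named they are given in electronic energy, in the gas phase, at B3LYP-D3(BJ)/def2-SVP.

How high is the barrier for this four-atom exchange? And how far does the answer differ when you ask another level about the same structures? Keep both questions open for a moment, and take the differences ahead of the totals.

Begin with the same recipe minus its dispersion correction: set against B3LYP-D3(BJ)/def2-SVP, B3LYP/def2-SVP//B3LYP-D3(BJ)/def2-SVP raises the barrier, counted from the minimum at the reactant end of the path, by 1.2 kcal/mol, both in electronic energy in the gas phase. Next comes a different recipe together with a different basis set: set against B3LYP-D3(BJ)/def2-SVP, M06-2X/def2-TZVP//B3LYP-D3(BJ)/def2-SVP raises the barrier, counted from the minimum at the reactant end of the path, by 3.8 kcal/mol, both in electronic energy in the gas phase. What about the third alternative? Here, set against B3LYP-D3(BJ)/def2-SVP, ωB97M-V/def2-TZVP//B3LYP-D3(BJ)/def2-SVP raises the barrier, counted from the minimum at the reactant end of the path, by 3.2 kcal/mol, both in electronic energy in the gas phase.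

With the differences in your notes, you can write down the barriers themselves, in the same order of levels. In full, the barrier in electronic energy above the minimum at the reactant end of the path in the gas phase, always with the saddle point and the minima on both sides as optimised at B3LYP-D3(BJ)/def2-SVP, comes to 79.9 kcal/mol at B3LYP-D3(BJ)/def2-SVP, 81.1 kcal/mol at B3LYP/def2-SVP, 83.7 kcal/mol at M06-2X/def2-TZVP and 83.1 kcal/mol at ωB97M-V/def2-TZVP.

And where does the path end, relative to where it began? The reaction energies belong in a paragraph of their own. The geometry's own level yields a 25.8 kcal/mol reaction energy in electronic energy between the minima at the two ends of the path at B3LYP-D3(BJ)/def2-SVP in the gas phase. Leaving out the dispersion correction, you get a 24.6 kcal/mol reaction energy in electronic energy between the minima at the two ends of the path at B3LYP/def2-SVP//B3LYP-D3(BJ)/def2-SVP in the gas phase. The next level in our order gives a 23.3 kcal/mol reaction energy in electronic energy between the minima at the two ends of the path at M06-2X/def2-TZVP//B3LYP-D3(BJ)/def2-SVP in the gas phase. For the remaining level, write down a 23.2 kcal/mol reaction energy in electronic energy between the minima at the two ends of the path at ωB97M-V/def2-TZVP//B3LYP-D3(BJ)/def2-SVP in the gas phase.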